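`[H]/N=[C:7](\[O:3]/[CH:6]=C\C)[NH2:8]`

A ring of four reacting atoms, C6, O3, C7 and N8, stands at the saddle point of this step: `[H]/N=[C:7](\[O:3]/[CH:6]=C\C)[NH2:8]>>C/C=[CH:6]\[NH2:8].N=[C:7]=[O:3]`. The steps of one class all share one pattern of changing bonds between the same elements; in this step a carbon-nitrogen bond forms, a carbon-nitrogen bond breaks, a carbon-oxygen bond breaks and a carbon-oxygen single bond becomes a double bond; the members are steps that start from one molecule, taken from two public data sets and computed anew. Of a structure only the changing bonds, and which of them have an atom in common, decide on membership; 10 non-hydrogen atoms is the largest member's size.

The reactant is a single open-chain molecule, an isourea. C7 is its central carbon and carries three heteroatoms: O3 and the amino nitrogen N8 by single bonds, and an imine nitrogen bearing one hydrogen by a double bond. N8 carries two hydrogens. O3 joins C7 to C6, an alkene carbon with one hydrogen, and the other alkene carbon carries a methyl group, drawn cis to O3. C6-O3 breaks, and C7-N8 breaks. N8-C6 forms, between the amino nitrogen and the alkene carbon. C7-O3 rises to a double bond. One molecule gives two. C6 now bears the amino group in place of O3, in an enamine with N8 drawn cis to the methyl group. C7 now bears two double bonds, one to O3 and one to the imine nitrogen, in isocyanic acid.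

Measured from the minimum at the reactant end of the path, the two barriers share one level, B3LYP-D3(BJ)/def2-SVP in the gas phase, which also gave geometries and harmonic frequencies; in this class one molecule passes through the saddle point. The energy that vibrations keep at absolute zero, the zero-point energy, differs between starting point and saddle point: that difference is added to the electronic barrier. This step's barrier is 59.0 kcal/mol in electronic energy and 57.4 kcal/mol with zero-point energy: a correction of -1.6 kcal/mol. 123 of this class's steps give a median correction of -1.9 kcal/mol; their middle four fifths span -2.9 kcal/mol to -1.2 kcal/mol; the step told here lies inside that range. With only the electronic barrier of a further step in hand: take off 1.9 kcal/mol, keep 1.0 kcal/mol as margin; at least four of five counted steps lay inside. On this step the rule predicts 57.1 kcal/mol, the calculation finds 57.4 kcal/mol, 0.3 kcal/mol away, inside the margin.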